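`CC(=O)[C@@H:8]([CH2:4]C(C)C)[O:1][CH:3]=[O:5]>>CC(=O)/[CH:8]=[CH:4]\C(C)C.[O:1]=[CH:3][OH:5]`

`CC(=O)[C@@H:8]([CH2:4]c1ccccc1)[O:1][CH:3]=[O:5]>>CC(=O)/[CH:8]=[CH:4]\c1ccccc1.[O:1]=[CH:3][OH:5]`

Each of the two reactions drawn here, read from left to right, is an ester pyrolysis (syn elimination of an acid from a carboxylic or carbonic ester).

Common to both reactions is a methyl ketone whose carbonyl carbon is joined to C8, a stereocentre. C8 carries one hydrogen, the ester oxygen O1 of a formate group and the methylene carbon C4. Within the formate group, O1 is bonded to C3, and C3 is double-bonded to the carbonyl oxygen O5. The same bonds change in both reactions. O5 takes up H4 from C4, so H4-O5 forms while H4-C4 breaks, and C8-O1 breaks in the same step. C4-C8 rises to a double bond, O1-C3 rises to a double bond and C3-O5 drops to a single bond. The reacting atoms H4, C4, C8, O1, C3 and O5 form a ring of six atoms at the transition state. The one group that is changed stands on C4: an isopropyl group in the isopropyl member, a phenyl group in the phenyl member. C4 is itself a reacting atom, so the group sits directly on an atom that changes its bonds. Each reaction gives formic acid, with O1 as its carbonyl oxygen and the former H4 on O5, and an enone in which the acetyl group on C8 and the changed group on C4 stand cis across C4-C8.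

One set of geometries, from B3LYP-D3(BJ)/def2-SVP, serves both kinds of energy, and the harmonic frequencies come from there too; both members' barriers are counted from the reactant at its lowest located minimum; two barriers that lie 1.0 kcal/mol or less apart count as too close to call; the level B3LYP-D3(BJ)/def2-SVP and the gas phase apply to every barrier here; a free energy here means 298.15 K and an ideal gas at 1 atm for every molecule. The isopropyl member's barrier stands at 48.4 kcal/mol and the phenyl member's at 51.1 kcal/mol in electronic energy; between the two lies a gap of 2.7 kcal/mol, the isopropyl member being the lower. In free energy, the isopropyl member has a barrier of 45.0 kcal/mol and the phenyl member one of 46.8 kcal/mol; the isopropyl member's is the lower by 1.8 kcal/mol. Between electronic energy and free energy the two barriers move by -3.4 kcal/mol (the isopropyl member) and -4.3 kcal/mol (the phenyl member); the phenyl member's barrier less the isopropyl member's makes a gap of +2.7 kcal/mol before the change and of +1.8 kcal/mol after, a move of 0.9 kcal/mol. Across 204 counted pairs of 220 reactions in this class, a barrier's move has a median size of 4.7 kcal/mol, a gap's move one of 0.5 kcal/mol, and eight of ten gaps move by no more than 1.2 kcal/mol; the order that is called in electronic energy, in 146 pairs, stands in free energy in 135, is turned round in none and is too close to call in 11; this pair is among those counted. When a further pair of the class is taken up, what the gap is in electronic energy serves as the estimate in free energy, and eight of ten stay within 1.2 kcal/mol of that; the barriers themselves move at least twice as far: 4.7 kcal/mol in the median against 0.5 kcal/mol; what is counted is what the change of the kind of energy does to a pair's gap, not the error of the harmonic treatment. With 0.9 kcal/mol, the move of this pair's gap lies within the allowance of 1.2 kcal/mol; and the order stands: the lower barrier is the isopropyl member's in electronic energy and in free energy.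

How often such an estimate holds was counted on some computed cases of the class; for further cases it may hold less often.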